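I start with the drawing. The first reaction is `C/[CH:3]=[CH:9]/[CH:1]=[CH2:5].Brc1ccc(C[CH:4]=[O:7])cc1>>C[C@H:3]1[CH:9]=[CH:1][CH2:5][O:7][C@H:4]1Cc1ccc(Br)cc1`. The second is `O=[N+]([O-])/[CH:3]=[CH:9]/[CH:1]=[CH2:5].Brc1ccc(C[CH:4]=[O:7])cc1>>O=[N+]([O-])[C@H:3]1[CH:9]=[CH:1][CH2:5][O:7][C@H:4]1Cc1ccc(Br)cc1`. The aldehyde is the same in both, `[O:7]=[CH:4]Cc1ccc(Br)cc1`, and its carbonyl carbon C4 carries the bromobenzyl arm. The diene runs C3, C9, C1, C5. Its end C5 is a bare methylene. Its other end C3 carries the group that varies: methyl in one member, nitro in the other. C3 gains a bond, so the change sits directly on a reacting atom. Two bonds form, C3-C4 and C5-O7. In the drawn products C9-C1 rises to a double bond, while C3-C9, C1-C5 and C4-O7 each drop to a single bond. The reacting atoms form a ring of six atoms, endo in both members.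

What should the group do? The forecaster reasoned that the filled orbital of the diene would meet the empty orbital of the carbonyl. It expected methyl to push density into the diene and to raise that filled orbital. It expected nitro to pull density out and to lower that orbital. The forecaster judged that the reversed interaction would be a poor substitute. It also reasoned that nitro would lose its conjugation with the diene on the way to a tetrahedral C3. The forecaster concluded that the methyl member should have the lower barrier, and it guessed a size for the gap.

The setting, unless another is named: electronic energy, ωB97M-V/def2-TZVP//B3LYP-D3(BJ)/def2-SVP, the gas phase, with a barrier measured from the separated molecules. On the ordering of the two members, the blind forecast that the methyl member would have the lower barrier does not hold: the barrier in electronic energy above the separated molecules at ωB97M-V/def2-TZVP//B3LYP-D3(BJ)/def2-SVP in the gas phase for the methyl member, 24.3 kcal/mol, is higher than that for the nitro member, 20.2 kcal/mol. The blind forecast of 3.5 kcal/mol for the gap by which the methyl member would lie below the other, both barriers taken in electronic energy above the separated molecules at ωB97M-V/def2-TZVP//B3LYP-D3(BJ)/def2-SVP in the gas phase, came out 7.6 kcal/mol too large. From the methyl member to the nitro member, the barrier in electronic energy above the separated molecules at ωB97M-V/def2-TZVP//B3LYP-D3(BJ)/def2-SVP in the gas phase of the nitro member lies 4.1 kcal/mol below that of the methyl member.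

Now I look inside each transition state. Bond orders are Wiberg bond orders in the IAO basis, at B3LYP-D3(BJ)/def2-SVP. The next bond to ask about is C3-C4, at the atom that carries the group. C3-C4 has made 49% of its change in bond order at the transition state of the methyl member, and C3-C4 has made 44% of its change in bond order at the transition state of the nitro member. The other new bond is C5-O7, at the bare end of the diene. The two members are about the same in the mean share of their change in bond order that the two forming bonds have made and the share of its change in bond order that C5-O7 has made, all at the transition state.

How evenly do the two new bonds change? The synchronicity at the transition state of the methyl member, 0.87, is smaller than that at the transition state of the nitro member, 0.98. And where on the path do these saddle points stand? The transition state is central in both members.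

I move on to where each step ends. The methyl member ends at `C[C@H]1C=CCO[C@H]1Cc1ccc(Br)cc1` and shows a reaction energy of -26.9 kcal/mol in electronic energy between the separate, relaxed molecules of the two sides at ωB97M-V/def2-TZVP//B3LYP-D3(BJ)/def2-SVP in the gas phase for the methyl member. The nitro member ends at `O=[N+]([O-])[C@H]1C=CCO[C@H]1Cc1ccc(Br)cc1` and shows a reaction energy of -27.9 kcal/mol in electronic energy between the separate, relaxed molecules of the two sides at ωB97M-V/def2-TZVP//B3LYP-D3(BJ)/def2-SVP in the gas phase for the nitro member.

I close with one more pair of barriers. The barrier in electronic energy above the separated molecules at B3LYP-D3(BJ)/def2-SVP in the gas phase for the methyl member, 17.6 kcal/mol, is higher than that for the nitro member, 13.4 kcal/mol.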